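Let me read the structure before anything else. The reactant is `[H]/N=[C:5](\C)[C@@H:3](O)[C:9](N)=[O:8]`. C3 is the crowded centre of attention. It carries a hydroxyl group and one hydrogen. On one side it is bonded to C5, the imine carbon, which also bears a methyl group and the imine nitrogen. On the other side it is bonded to C9, the amide carbon, which holds an amino group and the carbonyl oxygen O8.

Now the product, `[H]/N=[C:5](\C)[O:8]/[C:9](N)=[CH:3]/O`. C5 is no longer attached to C3. It sits on O8. So the whole imine unit moves from carbon to oxygen. I commit to the bookkeeping. C3-C5 breaks. C5-O8 forms. C9-O8 drops to a single bond. C3-C9 rises to a double bond. One bond forms and one bond breaks, and the other two only change order.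

Which atoms take part at the saddle point? C5, C3, C9 and O8. C5 has to stay in touch with C3 while reaching for O8, with C9 bridging the two. The reacting atoms form a ring of four atoms at the transition state. The imine nitrogen, the methyl group, the hydroxyl group and the amino group all ride along as spectators in the drawn structures.

The geometries of the saddle point and of the minima on both sides come from B3LYP-D3(BJ)/def2-SVP. Every other level is a single point on those geometries.

What is open? How high is the barrier for this migration? How does the number read when I change the level? How does the product end compare with the reactant end in energy?

I need a convention before any energy: barriers are counted from the minimum at the reactant end of the path; unless something else is named they are given in electronic energy, in the gas phase, at B3LYP-D3(BJ)/def2-SVP.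

Barriers come next, one level after another. With the structures fixed, keeping the structures of the saddle point and of the minima on both sides as B3LYP-D3(BJ)/def2-SVP gave them, the barrier in electronic energy above the minimum at the reactant end of the path in the gas phase is 79.9 kcal/mol at B3LYP-D3(BJ)/def2-SVP, 79.7 kcal/mol at B3LYP/def2-SVP, 78.9 kcal/mol at M06-2X/def2-TZVP and 79.3 kcal/mol at ωB97M-V/def2-TZVP.

Now the reaction energies, in the same order. At the geometry's own level the calculation gives a reaction energy of 33.2 kcal/mol in electronic energy between the minima at the two ends of the path at B3LYP-D3(BJ)/def2-SVP in the gas phase. Next I note a reaction energy of 31.8 kcal/mol in electronic energy between the minima at the two ends of the path at B3LYP/def2-SVP//B3LYP-D3(BJ)/def2-SVP in the gas phase. The third entry is a reaction energy of 29.4 kcal/mol in electronic energy between the minima at the two ends of the path at M06-2X/def2-TZVP//B3LYP-D3(BJ)/def2-SVP in the gas phase. The fourth is a reaction energy of 32.0 kcal/mol in electronic energy between the minima at the two ends of the path at ωB97M-V/def2-TZVP//B3LYP-D3(BJ)/def2-SVP in the gas phase.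

Only now the shifts of the barrier. I take the same basis set to begin with: set against B3LYP-D3(BJ)/def2-SVP, B3LYP/def2-SVP//B3LYP-D3(BJ)/def2-SVP moves the barrier, counted from the minimum at the reactant end of the path, by 0.1 kcal/mol, which counts as about the same, both in electronic energy in the gas phase. Then I move on in the list: set against B3LYP-D3(BJ)/def2-SVP, M06-2X/def2-TZVP//B3LYP-D3(BJ)/def2-SVP moves the barrier, counted from the minimum at the reactant end of the path, by 1.0 kcal/mol, which counts as about the same, both in electronic energy in the gas phase. One level remains: set against B3LYP-D3(BJ)/def2-SVP, ωB97M-V/def2-TZVP//B3LYP-D3(BJ)/def2-SVP moves the barrier, counted from the minimum at the reactant end of the path, by 0.6 kcal/mol, which counts as about the same, both in electronic energy in the gas phase.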